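Which groups sit on the reacting atoms? The step as drawn is `C[NH:8][C@H:1](C)/[N:3]=[CH:2]/N>>C[NH:8][C@H:2](N)/[N:3]=[CH:1]\C`.

A class here gathers steps in which the same bonds change; in this step a carbon-nitrogen bond forms, a carbon-nitrogen bond breaks, a carbon-nitrogen single bond becomes a double bond and a carbon-nitrogen double bond becomes a single bond; its fellow members are steps that start from one molecule, from a public data set, recomputed here. Of a structure only the changing bonds, and which of them have an atom in common, decide on membership; 10 non-hydrogen atoms is the largest member's size.

What does the reactant hold at these atoms? It is a single open-chain molecule. C1 is a stereocentre as drawn and carries a hydrogen, a methyl group and two nitrogens: N8 and N3. N8 is the nitrogen of a methylamino group, with its own methyl group and one hydrogen. N3 bears no hydrogen and bridges C1 and C2. C2 carries one hydrogen and an amino group, and it is joined to N3 by the double bond of the drawing.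

Which bonds change? The methylamino group passes from C1 to C2: N8-C2 forms and C1-N8 breaks. C2-N3 drops to a single bond, and C1-N3 rises to a double bond. At the saddle point, C1, N3, C2 and N8 form a ring of four atoms.

What is new in the product? C2 is now the stereocentre, and it bears both the methylamino group and the amino group. C1, with its methyl group and hydrogen, is the carbon of the new double bond to N3.

Barriers from the minimum at the reactant end of the path, in electronic energy, in the gas phase, on geometries optimised at B3LYP-D3(BJ)/def2-SVP. This step's barrier is 61.2 kcal/mol at B3LYP-D3(BJ)/def2-SVP and 60.4 kcal/mol at ωB97M-V/def2-TZVP: it moves by -0.8 kcal/mol. Eight of ten of the 116 steps of its class computed alike show a move between -3.4 kcal/mol and +0.4 kcal/mol, with a median of -1.3 kcal/mol: this step lies inside that span. The class moves by -1.3 kcal/mol in the median, by less than its allowance; on a single step the median may help or not; what carries over to a next step computed alike is the barrier at B3LYP-D3(BJ)/def2-SVP plus the class's median, with an allowance of 2.1 kcal/mol, as an estimate of the barrier at ωB97M-V/def2-TZVP: in the class itself that held for eight of ten or more of the steps. Taken as it is, this step's barrier at B3LYP-D3(BJ)/def2-SVP misses the one at ωB97M-V/def2-TZVP by 0.8 kcal/mol; with the median added it reads 59.9 kcal/mol and misses by 0.5 kcal/mol: within the allowance. This step is itself among the 116 steps counted.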